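`COc1ccccc1[C-:5]([CH:7]=[CH2:1])[N+:9](C)=[CH2:4]`

Start with what hangs on the atoms that take part. C5 is the carbon with the formal minus charge, and it carries three things: a phenyl ring with a methoxy group on the ring carbon next to the point of attachment, a vinyl group made of C7 and C1, and the nitrogen N9. N9 holds the formal plus charge, a methyl group and a double bond to the methylene end C4. The two carbon ends C1 and C4 belong to one chain, with C7, C5 and N9 between them.

The step as drawn is `COc1ccccc1[C-:5]([CH:7]=[CH2:1])[N+:9](C)=[CH2:4]>>COc1ccccc1[C:5]1=[CH:7][CH2:1][CH2:4][N:9]1C`. As drawn, from left to right, this step is a 1,5-electrocyclisation of a C-vinyl azomethine ylide.

Reading from left to right, C4-C1 is the new bond. C5-C7 rises to a double bond, C7-C1 drops to a single bond, and N9-C4 drops to a single bond. The product holds a five-membered ring with one nitrogen and one carbon-carbon double bond in it, and its formal charges are gone. The phenyl ring and its methoxy group come through unchanged as drawn.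

Anyone planning around this step wants one figure: how high is the barrier? One saddle point can be quoted as several figures, all correct. From which point is the climb counted? Which level of theory stands behind it? How far does the figure move when a solvent enters the model?

To begin, energies are given in electronic energy at ωB97M-V/def2-TZVP//B3LYP-D3(BJ)/def2-SVP in the gas phase, unless something else is named, and a barrier is counted from the reactant at its lowest located minimum. The ring closure comes with a 10.7 kcal/mol barrier in electronic energy above the reactant at its lowest located minimum at ωB97M-V/def2-TZVP//B3LYP-D3(BJ)/def2-SVP in the gas phase.

Next, the starting point. This is one molecule closing on itself, so the count begins on that molecule. The minimum at the reactant end of the path is a starting point of its own, and from it the calculation counts a 7.6 kcal/mol barrier in electronic energy above the minimum at the reactant end of the path at ωB97M-V/def2-TZVP//B3LYP-D3(BJ)/def2-SVP in the gas phase.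

Now the level of theory, with the structures held as they are. Side by side, on the geometries optimised at B3LYP-D3(BJ)/def2-SVP, the saddle point's and those of the minima on both sides, the barrier in electronic energy above the reactant at its lowest located minimum in the gas phase comes to 12.0 kcal/mol at B3LYP-D3(BJ)/def2-SVP, 11.3 kcal/mol at B3LYP/6-31G(d), 11.5 kcal/mol at ωB97X-D/6-311+G(d,p) and 10.7 kcal/mol at ωB97M-V/def2-TZVP. Two of these can also be read as shifts. Set against B3LYP-D3(BJ)/def2-SVP, B3LYP/6-31G(d)//B3LYP-D3(BJ)/def2-SVP moves the barrier, counted from the reactant at its lowest located minimum, by 0.7 kcal/mol, which counts as about the same, both in electronic energy in the gas phase. Set against B3LYP-D3(BJ)/def2-SVP, ωB97X-D/6-311+G(d,p)//B3LYP-D3(BJ)/def2-SVP moves the barrier, counted from the reactant at its lowest located minimum, by 0.5 kcal/mol, which counts as about the same, both in electronic energy in the gas phase.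

Solvent comes last: two solvents, with two models each. For the first solvent, going from the gas phase to a conductor-like polarizable continuum model of acetonitrile at B3LYP-D3(BJ)/def2-SVP, in electronic energy, moves the barrier, counted from the reactant at its lowest located minimum, by 0.1 kcal/mol, which counts as about the same. With its second model, going from the gas phase to the SMD (solvation model based on density) continuum model of acetonitrile at B3LYP-D3(BJ)/def2-SVP, in electronic energy, moves the barrier, counted from the reactant at its lowest located minimum, by 0.7 kcal/mol, which counts as about the same. Turning to the other solvent, going from the gas phase to a conductor-like polarizable continuum model of toluene at B3LYP-D3(BJ)/def2-SVP, in electronic energy, moves the barrier, counted from the reactant at its lowest located minimum, by 0.1 kcal/mol, which counts as about the same. With the second model there, going from the gas phase to the SMD (solvation model based on density) continuum model of toluene at B3LYP-D3(BJ)/def2-SVP, in electronic energy, moves the barrier, counted from the reactant at its lowest located minimum, by 0.6 kcal/mol, which counts as about the same.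

Where does the step lead? The open chain has become the five-membered ring.

The ring closure has a reaction energy in electronic energy between the minima at the two ends of the path at ωB97M-V/def2-TZVP//B3LYP-D3(BJ)/def2-SVP in the gas phase that comes to -47.6 kcal/mol.

The step has a reaction energy in electronic energy between the minima at the two ends of the path at B3LYP-D3(BJ)/def2-SVP in the gas phase that comes to -40.5 kcal/mol.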